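The bonds to account for in `O=[N+]([O-])c1ccc([C:7]2=[CH:10][C@H:8]3[O:3][C:6](=O)[C@:9]2(F)[CH:2]=[CH:4]3)cc1>>O=[C:6]=[O:3].O=[N+]([O-])c1ccc(-[c:7]2[c:9](F)[cH:2][cH:4][cH:8][cH:10]2)cc1` are C9-C6 and C8-O3. Both break, and no bond between atoms that were apart is drawn as forming. As drawn, from left to right, this step is a retro-Diels-Alder loss of carbon dioxide from the bicyclic adduct of a 2-pyrone and an alkyne.

What is the reactant, atom by atom? It is a bicyclic molecule with two bridgehead carbons, C8 and C9, joined by three bridges. One bridge is the lactone link: O3 stands on C8, C6 stands on C9, and O3 and C6 are bonded to each other, with C6 carrying a carbonyl oxygen as well. The second bridge is the double bond C7-C10, with C10 on C8 and C7 on C9. The third is the double bond C2-C4, with C4 on C8 and C2 on C9. Any two of these bridges close a six-membered ring with the bridgeheads.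

What sits on and next to the reacting atoms? C9 carries a fluorine atom and no hydrogen. C8 carries one hydrogen. C6 is the carbonyl carbon of the lactone. Next to C9 stands C7, which carries a para-nitrophenyl group and no hydrogen, while C10, C2 and C4 each carry one hydrogen.

Where do C6 and O3 go? They leave with the carbonyl oxygen as carbon dioxide, `O=[C:6]=[O:3]`. The bond O3-C6, single in the reactant, rises to a double bond.

What remains of the bicyclic frame? The six carbons C9, C2, C4, C8, C10 and C7 already form a ring in the reactant, and this ring becomes the new benzene ring of `O=[N+]([O-])c1ccc(-[c:7]2[cH:10][cH:8][cH:4][cH:2][c:9]2F)cc1`. C8 and C9 each have four neighbours in the reactant and three in the product. C9-C2, C9-C7, C4-C8 and C8-C10 are single bonds as drawn in the reactant, and each gains double-bond character as a bond of the benzene ring. The drawn double bonds C2-C4 and C7-C10 end up as bonds of that same ring.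

Which groups does the product keep? C9 keeps its fluorine and C7 keeps its para-nitrophenyl group. The two carbons stay bonded to each other, so the fluorine stands on the ring carbon beside the one that links the two aryl rings.

Counted from the minimum at the reactant end of the path, the energies are electronic, at B3LYP-D3(BJ)/def2-SVP in the gas phase; how far a bond has come is measured by the share made of its change in Wiberg bond order from end to end of the path. The barrier comes to 13.5 kcal/mol, the reaction energy to -56.8 kcal/mol. At the saddle point C9-C6 measures 1.77 Å (bond order 0.61) and C8-O3 measures 1.90 Å (bond order 0.46).

There the two breaking bonds have come 39% of their way on the mean; in its class, 372 steps computed alike, the median is 39% and eight of ten lie between 36% and 41%: this step lies inside that span. Up to a reaction energy of -53.4 kcal/mol, their median, these steps make up the more downhill half, with saddle points at a median of 39%; the other half at 39%: within a point of each other: in this class the two halves do not part; this step is of the more downhill half. Beside two other classes computed alike, from the most downhill on, each with its median reaction energy and the median of how far the bonds have come at its saddle points: this step's class, 372 steps: -53.4 kcal/mol, 39%; a loss of carbon dioxide from a beta-lactone ([2+2] cycloreversion to an alkene), 170 steps: -14.9 kcal/mol, 59%; a sulfoxide syn elimination, 70 steps: +1.4 kcal/mol, 50%. In 0 of every 100 steps of this step's class the bond that stands in C9-C6's place is further along at the saddle point than the one in C8-O3's, in 83 the other way round; in 17 the two are level or no call can be made; in this step C8-O3 is the further along. Within 3 points of the median of this step's class: there lie eight of ten or more of its steps, and so much a next step of the class has to allow for. At the more reliable ωB97M-V/def2-TZVP the median reaction energy for the sulfoxide syn elimination would be about +10 kcal/mol in place of +1.4 kcal/mol.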